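Let us start with the bonds: in `CCOC(=O)[C:9]#[N+:5][S-:3].c1coc([C:4]#[N:6])n1>>CCOC(=O)[c:9]1[n:5][s:3][c:4](-c2ncco2)[n:6]1` we have to make C9-N6 and S3-C4, and the drawing shows nothing that breaks outright.

As drawn, from left to right, this step is a 1,3-dipolar cycloaddition of a nitrile sulfide to a cyano group.

On the left we have a chain of C9, N5 and S3, with the ester group on C9, a formal plus on N5 and a formal minus on S3. The other molecule brings C4 and N6 as its cyano group, and C4 stands on a five-membered ring that holds oxygen and nitrogen. C9-N5 and N6-C4 are drawn triple on the left, and on the right both stand in the new ring. The product as drawn has that new five-membered ring; going round it we meet C9, N5, S3, C4 and N6, with the ester group still on C9 and the old ring now on C4. S3 ends up bonded to C4, and N6 to C9. The formal charges are gone.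

The saddle point between these two sides and the minima on either side are optimised at B3LYP-D3(BJ)/def2-SVP. Every other level we look at is a single point on those geometries. That leaves us with some open questions. How high does the saddle point stand above the two separated molecules? What does each of the other levels give for it on these structures? And how far does each of them stand from the geometry's own level?

Here the level is B3LYP-D3(BJ)/def2-SVP in the gas phase, energies are told in electronic energy and a barrier is measured from the separated molecules, save where something else is named. For the saddle point we write down a barrier that comes to 3.2 kcal/mol above the separated molecules, in electronic energy at B3LYP-D3(BJ)/def2-SVP in the gas phase. The first single point brings a barrier that comes to 9.4 kcal/mol above the separated molecules, in electronic energy at B3LYP/def2-SVP//B3LYP-D3(BJ)/def2-SVP in the gas phase. Next on the board comes a barrier that comes to 6.4 kcal/mol above the separated molecules, in electronic energy at M06-2X/6-31G(d)//B3LYP-D3(BJ)/def2-SVP in the gas phase. The last single point brings a barrier that comes to 7.2 kcal/mol above the separated molecules, in electronic energy at M06-2X/6-311+G(d,p)//B3LYP-D3(BJ)/def2-SVP in the gas phase.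

Now the two ends of the step. What lies between the reactants and the product in energy? We start with a reaction energy that comes to -58.1 kcal/mol between the separate, relaxed molecules of the two sides, in electronic energy at B3LYP-D3(BJ)/def2-SVP in the gas phase. The first single point brings a reaction energy that comes to -51.9 kcal/mol between the separate, relaxed molecules of the two sides, in electronic energy at B3LYP/def2-SVP//B3LYP-D3(BJ)/def2-SVP in the gas phase. Next comes a reaction energy that comes to -62.6 kcal/mol between the separate, relaxed molecules of the two sides, in electronic energy at M06-2X/6-31G(d)//B3LYP-D3(BJ)/def2-SVP in the gas phase. The last one brings a reaction energy that comes to -59.8 kcal/mol between the separate, relaxed molecules of the two sides, in electronic energy at M06-2X/6-311+G(d,p)//B3LYP-D3(BJ)/def2-SVP in the gas phase.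

Back to the saddle point, and to the distance of each single point from the geometry's own level, in the order we have kept so far. With B3LYP-D3(BJ)/def2-SVP as the reference, B3LYP/def2-SVP//B3LYP-D3(BJ)/def2-SVP gives a barrier, counted from the separated molecules, that is 6.2 kcal/mol higher, in electronic energy in the gas phase. Next in the row, with B3LYP-D3(BJ)/def2-SVP as the reference, M06-2X/6-31G(d)//B3LYP-D3(BJ)/def2-SVP gives a barrier, counted from the separated molecules, that is 3.2 kcal/mol higher, in electronic energy in the gas phase. And for the last of them, with B3LYP-D3(BJ)/def2-SVP as the reference, M06-2X/6-311+G(d,p)//B3LYP-D3(BJ)/def2-SVP gives a barrier, counted from the separated molecules, that is 4.0 kcal/mol higher, in electronic energy in the gas phase.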